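The methyl member is `Cc1cccc(-[n:7]2[n:8][c:9](C)[o:5][c:6]2=O)c1>>Cc1cccc([N-:7][N+:8]#[C:9]C)c1.O=[C:6]=[O:5]`, and the bromo member is `C[c:9]1[n:8][n:7](-c2cccc(Br)c2)[c:6](=O)[o:5]1>>C[C:9]#[N+:8][N-:7]c1cccc(Br)c1.O=[C:6]=[O:5]`. The pair shown is made of two reactions of a single class: from left to right as drawn, a loss of carbon dioxide from a 1,3,4-oxadiazol-2(3H)-one to a nitrile imine each time.

Common to both members is the left-hand core: a five-membered heterocycle with a benzene ring on one nitrogen atom and a methyl group on the carbon between the other nitrogen atom and the ring oxygen. Its ring atoms run N7, N8, C9, O5, C6, with the benzene ring on N7, the methyl group on C9 and an exocyclic oxygen on C6. The right-hand side of each reaction holds two molecules, a nitrile imine and carbon dioxide. In both members C9-O5 and N7-C6 break, and the ring is gone. C6 and its two oxygen atoms make up the carbon dioxide, where C6-O5 is drawn as a double bond. The nitrile imine is an open chain with C9-N8 drawn as a triple bond, a formal positive charge on N8 and a formal negative charge on N7. The one group that is changed stands on the benzene ring: a methyl group in the methyl member, a bromine atom in the bromo member. It is attached neither to N7 nor to an atom next to N7: on both sides of each reaction, one ring carbon separates its carbon from the carbon bonded to N7.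

Reactants and products keep the structures optimised at B3LYP-D3(BJ)/def2-SVP, where their harmonic frequencies are computed as well; the reaction energies compared come from the single level B3LYP-D3(BJ)/def2-SVP, for the gas phase; for both members the reaction energy is taken between the separate, relaxed molecules of the two sides, right-hand side less left-hand side; a difference of 1.0 kcal/mol or less is too close to call; above that, the lower reaction energy is the more negative or less positive one; each free energy is that of ideal gases at 1 atm and 298.15 K; one molecule ends as two in both reactions: translation and rotation are gained at the cost of vibration, a gain of entropy that the free energy counts and the electronic energy does not. For the reaction energy in electronic energy the calculation returns 45.0 kcal/mol for the methyl member and 43.9 kcal/mol for the bromo member: a difference of 1.1 kcal/mol, and the bromo member lies lower. In free energy the methyl member shows a reaction energy of 28.8 kcal/mol, the bromo member one of 27.2 kcal/mol: the bromo member is lower in reaction energy by 1.6 kcal/mol. The difference, the bromo member's reaction energy less the methyl member's, is what a formal exchange would cost or give: the bromo member's reaction forwards together with the methyl member's backwards. From electronic energy to free energy, -16.2 kcal/mol is the shift of the methyl member's reaction energy and -16.7 kcal/mol that of the bromo member's; the difference was -1.1 kcal/mol and becomes -1.6 kcal/mol: a change of 0.5 kcal/mol. Within the class (86 counted pairs from 41 reactions), one reaction energy shifts by 16.4 kcal/mol and a pair's difference by 0.3 kcal/mol (median sizes); in eight pairs out of ten the difference changes by 0.7 kcal/mol at most; of 49 pairs with a lower member in electronic energy, that member is still the lower in free energy in 44, the other one in none, and the call is too close in 5; this pair was itself counted. If a further pair from the class is to be judged, take the difference in free energy to be its value in electronic energy: within 0.7 kcal/mol of that value eight times out of ten; of the 49 ranked pairs the ranking survives in 44; for a single reaction energy the median shift is 16.4 kcal/mol, two times the difference's 0.3 kcal/mol or more; the 0.7 kcal/mol reflects how the differences scatter, not how accurate the harmonic treatment is. In this pair the difference changes by 0.5 kcal/mol, within the rule's 0.7 kcal/mol; the bromo member stays the lower member, in electronic energy and in free energy.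

How often such an estimate holds was counted on some computed cases of the class; for further cases it may hold less often.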